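Start with what the drawing tells you: `COc1ccc(N=[C:5]=[N:6]C)cc1.[O:8]=[CH:7][OH:1]>>COc1ccc(/N=[C:5](/[NH:6]C)[O:8][CH:7]=[O:1])cc1`. The first molecule is the carbodiimide, with C5 as its central carbon, doubly bonded to two nitrogens. N6 carries a methyl group, and the other nitrogen carries a benzene ring with a methoxy group para to that nitrogen. The second molecule is the acid: C7 bears one hydrogen, the doubly bonded O8 and the singly bonded O1, and O1 bears H1.

Now compare the two sides of the arrow, and you can read off the changes yourself. H1 moves from O1 to N6, so O1-H1 breaks and N6-H1 forms. O8 attaches to C5, so C5-O8 forms. Look again at the drawing: N6-C5 drops to a single bond, O8-C7 drops to a single bond, and C7-O1 rises to a double bond. The nitrogen with the ring keeps its double bond to C5. The step drawn here, read from left to right, is an addition of a carboxylic acid to a carbodiimide over a ring of six, giving the O-acylisourea.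

You need two conventions for the walk along the path. Unless something else is named, an energy here is an electronic energy at B3LYP-D3(BJ)/def2-SVP in the gas phase and a barrier is counted from the complex of the two partners. Also, the charges are IAO charges and the bond orders are of Wiberg's kind, in the IAO basis.

Keep your eye on H1, and on the distance between C5 and O8. The point at 25% of the stretch of the path in which the bonds change has an electronic energy at B3LYP-D3(BJ)/def2-SVP in the gas phase of 10.1 kcal/mol above the complex of the two partners, with 1.49 Å for N6-H1 (bond order 0.25), 2.29 Å for C5-O8 (0.08), 1.04 Å for O1-H1 (0.61).

With H1 passing from O1 to N6, where does the transition state lie? The transition state lies at 40% of the stretch of the path in which the bonds change. The calculation puts that saddle point at a 15.0 kcal/mol barrier above the complex of the two partners, in electronic energy at B3LYP-D3(BJ)/def2-SVP in the gas phase. Right beside it stands a 17.1 kcal/mol barrier above the complex of the two partners, in electronic energy at ωB97M-V/def2-TZVP//B3LYP-D3(BJ)/def2-SVP in the gas phase.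

How far have the bonds come at that saddle point, judged across all of them? Judged by how far the bond changes have come at the transition state, 49% on average (under 40% early, over 60% late), the transition state is central; the per cent of the stretch says where it lies on the way, which is another measure. And which of the two new bonds has come further there, N6-H1 or C5-O8? At the transition state, C5-O8 is less advanced than N6-H1.

Do O1-H1, N6-H1 and C5-O8 change together or one after the other? Along the path N6-H1 changes before C5-O8. Likewise, along the path O1-H1 changes before C5-O8. Along the path O1-H1 and N6-H1 change together.

Now turn to C5-O8, and read O1-H1 beside it. The point at 74% of the stretch of the path in which the bonds change has an electronic energy at B3LYP-D3(BJ)/def2-SVP in the gas phase of 8.5 kcal/mol above the complex of the two partners, with 1.03 Å for N6-H1 (bond order 0.76), 1.74 Å for C5-O8 (0.57), 1.65 Å for O1-H1 (0.12).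

Take care: the point at 74% of that stretch is not the path's end: its energy stands 13.6 kcal/mol above the minimum at the product end of the path. The calculation gives a reaction energy that comes to -5.1 kcal/mol between the minima at the two ends of the path, in electronic energy at B3LYP-D3(BJ)/def2-SVP in the gas phase.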